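`CO[C:1]12N[C:3]1(O)[CH:7]=[N:2]2`

The step turns on four bonds. C1-C3 breaks; it is the bond shared by the two small rings of `CO[C:1]12N[C:3]1(O)[CH:7]=[N:2]2`, one ring made of C1, C3 and the unlabelled nitrogen that carries a hydrogen, the other made of C1, C3, C7 and N2. With that bond gone, the five atoms are left as a single five-membered ring, drawn in `CO[c:1]1[nH][c:3](O)[cH:7][n:2]1`. In the same step C3-C7 rises to a double bond, C7-N2 drops to a single bond, and C1-N2 rises to a double bond. The methoxy group stays on C1 and the hydroxy group on C3 throughout, and no atom leaves or joins the molecule. At the saddle point the reacting atoms C1 and C3 form a ring of three atoms with the bridging nitrogen.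

The saddle point and the minima on both sides of it were optimised at B3LYP-D3(BJ)/def2-SVP in the gas phase; each other level enters as a single point on those same structures. Two questions are open for this case. How high is the barrier to opening the bicyclic frame? And by how much does that number move when the level is exchanged while the structures are kept?

A convention is needed at this point: unless something else is named, an energy here is an electronic energy at B3LYP-D3(BJ)/def2-SVP in the gas phase, and a barrier is counted from the minimum at the reactant end of the path.

On the height of the climb, with the saddle point and the minima on both sides kept as optimised at B3LYP-D3(BJ)/def2-SVP, the barrier in electronic energy above the minimum at the reactant end of the path in the gas phase comes to 14.4 kcal/mol at B3LYP-D3(BJ)/def2-SVP, 14.2 kcal/mol at B3LYP/def2-SVP and 16.3 kcal/mol at ωB97M-V/def2-TZVP.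

The energy of the reaction itself is treated separately. At the geometry's own level the ring opening has a -88.7 kcal/mol reaction energy in electronic energy between the minima at the two ends of the path at B3LYP-D3(BJ)/def2-SVP in the gas phase. The next level in the series assigns it a -88.8 kcal/mol reaction energy in electronic energy between the minima at the two ends of the path at B3LYP/def2-SVP//B3LYP-D3(BJ)/def2-SVP in the gas phase. The third level yields a -81.2 kcal/mol reaction energy in electronic energy between the minima at the two ends of the path at ωB97M-V/def2-TZVP//B3LYP-D3(BJ)/def2-SVP in the gas phase.

What remains is the displacement of the barrier against the geometry's own level, taken in the same order of levels. For the first exchange, going from B3LYP-D3(BJ)/def2-SVP to B3LYP/def2-SVP//B3LYP-D3(BJ)/def2-SVP, in electronic energy in the gas phase, moves the barrier, counted from the minimum at the reactant end of the path, by 0.2 kcal/mol, which counts as about the same. For the second exchange, going from B3LYP-D3(BJ)/def2-SVP to ωB97M-V/def2-TZVP//B3LYP-D3(BJ)/def2-SVP, in electronic energy in the gas phase, raises the barrier, counted from the minimum at the reactant end of the path, by 1.9 kcal/mol.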